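Benzyl member: `O=[c:9]1[o:1][n:4][c:3](-[c:7]2ccccc2Cc2ccccc2)[o:8]1>>O=[C:9]=[O:1].c1ccc(Cc2cccc[c:7]2[N:4]=[C:3]=[O:8])cc1`

Formyl member: `O=Cc1cccc[c:7]1-[c:3]1[n:4][o:1][c:9](=O)[o:8]1>>O=Cc1cccc[c:7]1[N:4]=[C:3]=[O:8].O=[C:9]=[O:1]`

Read from left to right, both reactions drawn here are of one class: each is a loss of carbon dioxide from a dioxazolone to an isocyanate (the Lossen type).

What stays the same: in both members the reactant is an aryl dioxazolone, and the heterocycle is identical. It is a five-membered ring of two carbons, two oxygens and one nitrogen, with a carbonyl on the carbon between the two oxygens. Going round with labels: C3 is double-bonded to N4 and singly bonded to O8, N4 is bonded to O1, and O1 and O8 both sit on C9, which carries the exocyclic oxygen. The aryl ring is attached to C3 through C7.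

The bond changes are shared too: C7-N4 forms, while C7-C3, N4-O1 and C9-O8 break. The aryl ring ends up on N4, and the heterocycle is gone. C3-O8 rises to a double bond, and so does O1-C9. Products: carbon dioxide, built from C9, O1 and the exocyclic oxygen, and an aryl isocyanate with the chain N4, C3, O8 on C7.

The one difference is the group on the aryl carbon next to C7, ortho to the heterocycle. The benzyl member has a methylene bridge to a phenyl ring there; the formyl member has an aldehyde group. So the group sits next to a reacting atom, on a carbon whose bonds all stay as drawn, and it remains in place in the isocyanate.

At 1.0 kcal/mol or less a gap counts as too close to call; every barrier below is an electronic energy at B3LYP-D3(BJ)/def2-SVP; a barrier means, for both members, the height above the reactant at its lowest located minimum; one set of geometries, from the gas phase, serves both media.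

In the gas phase one finds a barrier of 38.3 kcal/mol for the benzyl member and of 39.7 kcal/mol for the formyl member; between the two lies a gap of 1.4 kcal/mol, the benzyl member being the lower.

The benzyl member's barrier stands at 37.1 kcal/mol and the formyl member's at 39.4 kcal/mol in a conductor-like polarizable continuum model of acetonitrile, a gap of 2.3 kcal/mol with the benzyl member as the lower.

The barriers move by -1.2 kcal/mol for the benzyl member and by -0.3 kcal/mol for the formyl member between the gas phase and the conductor-like model of acetonitrile; the formyl member's barrier less the benzyl member's makes a gap of +1.4 kcal/mol before the change and of +2.3 kcal/mol after, a move of 0.9 kcal/mol.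

Among 269 counted pairs that 190 reactions of the class form, barriers move by 0.7 kcal/mol in the median, gaps by 0.4 kcal/mol, each taken without its sign; in eight of ten pairs the gap moves by 0.9 kcal/mol at most; of the 63 pairs whose gap is called in the gas phase, the order in the conductor-like model of acetonitrile is the same in 51, the reverse in none and too close to call in 12; the count takes in this pair too.

For a further pair of this class, take the gap in the gas phase as the estimate of the gap in the conductor-like model of acetonitrile, usually to within 0.9 kcal/mol; the barriers themselves move somewhat further: 0.7 kcal/mol in the median against 0.4 kcal/mol, less than twice as far; how true the continuum model is lies outside these numbers.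

With 0.9 kcal/mol, the move of this pair's gap lies within the allowance of 0.9 kcal/mol; the benzyl member has the lower barrier in the gas phase and in the conductor-like model of acetonitrile alike: the order holds.

How often such an estimate holds was counted on some computed cases of the class; for further cases it may hold less often.

Outside that comparison, on the same geometries, the more reliable ωB97M-V/def2-TZVP gives gas-phase barriers of 42.7 kcal/mol for the benzyl member and 41.6 kcal/mol for the formyl member. By those values the formyl member has the lower barrier, the reverse of the order found above. In acetonitrile, by the same solvent shifts as above, they become 41.5 kcal/mol for the benzyl member and 41.3 kcal/mol for the formyl member, so there the two barriers are too close to rank.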